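I start from the bonds in `COC[C@@H]1C[C@H:8]2[C:1](=O)[O:9][C@@H:4]1[CH:2]=[CH:6]2>>O=[C:1]=[O:9].COC[C@@H]1C[CH:8]=[CH:6][CH:2]=[CH:4]1`: C8-C1 breaks and C4-O9 breaks. Nothing new joins two atoms that were apart. What gets made is made on bonds already there. C8-C6 rises to a double bond, C2-C4 rises to a double bond, and O9-C1 rises to a double bond. C6-C2 drops to a single bond.

Now I read the reactant, `COC[C@@H]1C[C@@H:8]2[CH:6]=[CH:2][C@H:4]1[O:9][C:1]2=O`. The carbon ring has six atoms. C1 and O9 form a bridge of two atoms across C8 and C4. The methoxymethyl group stands on the ring carbon next to C4. A methylene links that carbon to C8. Take the bridge out and two things remain: carbon dioxide, `O=C=O`, and the six-membered ring `COC[C@H]1[CH:4]=[CH:2][CH:6]=[CH:8]C1`, with its two double bonds joined through C6-C2.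

As drawn, from left to right, this step is a retro-Diels-Alder loss of carbon dioxide from the bicyclic adduct of a 2-pyrone and an alkene.

The saddle point and the minima on both sides were optimised at B3LYP-D3(BJ)/def2-SVP, in the gas phase. Every other level below is a single point on those structures. So I have two questions. How high is the saddle point? How far does that number differ from level to level? One convention comes before any energy: barriers are counted from the reactant at its lowest located minimum; unless something else is named they are given in electronic energy, in the gas phase, at B3LYP-D3(BJ)/def2-SVP.

I begin with the shifts. I keep the functional and change the basis set. Set against B3LYP-D3(BJ)/def2-SVP, B3LYP-D3(BJ)/6-31G(d)//B3LYP-D3(BJ)/def2-SVP moves the barrier, counted from the reactant at its lowest located minimum, by 1.0 kcal/mol, which counts as about the same, both in electronic energy in the gas phase.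

I stay with that functional and take one more basis set. Set against B3LYP-D3(BJ)/def2-SVP, B3LYP-D3(BJ)/def2-TZVP//B3LYP-D3(BJ)/def2-SVP lowers the barrier, counted from the reactant at its lowest located minimum, by 2.6 kcal/mol, both in electronic energy in the gas phase.

Now I change the functional and return to the basis set of the geometry's own level. Set against B3LYP-D3(BJ)/def2-SVP, PBE0-D3(BJ)/def2-SVP//B3LYP-D3(BJ)/def2-SVP raises the barrier, counted from the reactant at its lowest located minimum, by 5.4 kcal/mol, both in electronic energy in the gas phase.

A third functional comes next, on that basis set again. Set against B3LYP-D3(BJ)/def2-SVP, ωB97X-D/def2-SVP//B3LYP-D3(BJ)/def2-SVP raises the barrier, counted from the reactant at its lowest located minimum, by 7.2 kcal/mol, both in electronic energy in the gas phase.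

I keep this third functional and move to the other basis set. Set against B3LYP-D3(BJ)/def2-SVP, ωB97X-D/def2-TZVP//B3LYP-D3(BJ)/def2-SVP raises the barrier, counted from the reactant at its lowest located minimum, by 4.8 kcal/mol, both in electronic energy in the gas phase.

Those were the shifts. Now for the barriers themselves, in the same order of levels, starting at the geometry's own. One set of structures, the saddle point and the minima on both sides as optimised at B3LYP-D3(BJ)/def2-SVP, gives a barrier in electronic energy above the reactant at its lowest located minimum in the gas phase of 33.6 kcal/mol at B3LYP-D3(BJ)/def2-SVP, 32.6 kcal/mol at B3LYP-D3(BJ)/6-31G(d), 31.0 kcal/mol at B3LYP-D3(BJ)/def2-TZVP, 39.0 kcal/mol at PBE0-D3(BJ)/def2-SVP, 40.8 kcal/mol at ωB97X-D/def2-SVP and 38.4 kcal/mol at ωB97X-D/def2-TZVP.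

One question is left. Where do the two sides of the step lie relative to each other, with carbon dioxide and the ring apart? I take the levels in the same order. At the geometry's own level, the calculation has a reaction energy between the separate, relaxed molecules of the two sides, in electronic energy at B3LYP-D3(BJ)/def2-SVP in the gas phase that comes to -2.7 kcal/mol. Next comes a reaction energy between the separate, relaxed molecules of the two sides, in electronic energy at B3LYP-D3(BJ)/6-31G(d)//B3LYP-D3(BJ)/def2-SVP in the gas phase that comes to -1.0 kcal/mol. Then I reach a reaction energy between the separate, relaxed molecules of the two sides, in electronic energy at B3LYP-D3(BJ)/def2-TZVP//B3LYP-D3(BJ)/def2-SVP in the gas phase that comes to -8.7 kcal/mol. The second functional brings a reaction energy between the separate, relaxed molecules of the two sides, in electronic energy at PBE0-D3(BJ)/def2-SVP//B3LYP-D3(BJ)/def2-SVP in the gas phase that comes to 4.5 kcal/mol. The third functional gives a reaction energy between the separate, relaxed molecules of the two sides, in electronic energy at ωB97X-D/def2-SVP//B3LYP-D3(BJ)/def2-SVP in the gas phase that comes to 0.5 kcal/mol. That functional on the other basis set leaves a reaction energy between the separate, relaxed molecules of the two sides, in electronic energy at ωB97X-D/def2-TZVP//B3LYP-D3(BJ)/def2-SVP in the gas phase that comes to -5.0 kcal/mol.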